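What do the drawn structures show? In `C[C-:2](O)[NH+:5]=[CH2:1]` the nitrogen N5 stands between two carbon termini. C1 is a plain methylene group. C2 bears a methyl group and a hydroxyl group, and it is drawn with the negative formal charge, while N5 is drawn with the positive one. The partner `C1[CH2:6][CH2:9]1` is a three-membered ring of methylene groups with no substituent on it.

Which bonds have to change? C2-C6 forms and C1-C9 forms, while C6-C9 breaks. The product `C[C:2]1(O)[NH:5][CH2:1][CH2:9]C[CH2:6]1` is a saturated six-membered ring that holds N5, with the methyl and hydroxyl groups on C2.

What would one expect from the structures alone? The forecaster reasoned that the reactive ylide and the saturated product should help the step. It thought that a ring sigma bond would be a poorer partner than a pi bond, and that this bond would have to stretch before the new bonds could pay back. The barrier was therefore expected to stand above that of an ordinary dipolar addition to an alkene. The forecaster argued that C1 should be the open terminus and that C2 should be hampered by its two groups. It reasoned that the oxygen lone pair would push electron density toward C1. C1-C9 was therefore expected to be shorter and further along at the saddle point than C2-C6. The forecaster assumed that breaking the sigma bond would call for a tight geometry.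

The RGD1 data set reports no path followed from this saddle point at a DFT level; it assigned the saddle point to this reaction with a trained classifier. The saddle point and the energies are the set's: electronic energies at B3LYP-D3/TZVP in the gas phase, each side as the set optimised it, each molecule on its own. Ours, at B3LYP-D3(BJ)/def2-SVP on the set's geometries, are the bond orders (Wiberg, IAO basis) and the IAO charges.

How long are the three bonds at the saddle point? The optimised structure has lengths of 2.30 Å for C2-C6 and 2.61 Å for C1-C9 and 2.04 Å for C6-C9 at the transition state. For the bond at the substituted terminus, the forecast of 2.45 Å for C2-C6 came out 0.15 Å too long, which counts as a hit. The forecast of 2.10 Å for C1-C9 came out 0.51 Å too short.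

How far has each bond come? By bond order, C2-C6 stands at 35% of its change in bond order, and C1-C9 stands at 34% of its change in bond order. On the two forming bonds set side by side: the blind forecast that C1-C9 would be further along than C2-C6 at the transition state does not hold: at the transition state, C2-C6 and C1-C9 are about equally far along. For the ring bond, C6-C9 stands at 44% of its change in bond order at the transition state.

Which side does the saddle point look like? The three forming and breaking bonds have made 38% of their change in bond order on average, and the saddle point is early.

How high is the climb? The calculation finds a barrier of 45.3 kcal/mol above the separate reactants. The blind forecast of 32.0 kcal/mol for the barrier came out 13.3 kcal/mol too low.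

How do the two sides compare? The product side comes out with a reaction energy that comes to -76.3 kcal/mol. The way back has a reverse barrier above the product that comes to 121.6 kcal/mol.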